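For `COC(=O)[CH:1]=[N+:9]=[N-:6].C[C:3]([N+](=O)[O-])=[CH2:8]>>COC(=O)[C@@H:1]1[N:9]=[N:6][C@:3](C)([N+](=O)[O-])[CH2:8]1`, the bonds to be made are C1-C8 and N6-C3. As drawn, from left to right, this step is a 1,3-dipolar cycloaddition of a diazo compound to an alkene. Two molecules stand on the left. One, `COC(=O)[CH:1]=[N+:9]=[N-:6]`, is methyl diazoacetate: C1 bears one hydrogen atom and the methyl ester group, and it is the carbon end of the diazo unit, in which N9 carries the positive and N6 the negative formal charge. The other, `[CH2:8]=[C:3](C)[N+](=O)[O-]`, is an alkene with a methylene end, C8, and a substituted end, C3, which bears a methyl group and a nitro group. One molecule stands on the right, `COC(=O)[C@H:1]1[CH2:8][C@@:3](C)([N+](=O)[O-])[N:6]=[N:9]1`, a five-membered ring of C1, N9, N6, C3 and C8 with its two nitrogen atoms adjacent. C1-C8 forms between the diazo carbon and the methylene end, and N6-C3 closes the ring. C1-N9 drops to a single bond, and C8-C3 drops to a single bond. No link between two atoms is gone in the drawing. The formal charges of the diazo unit are absent on the product side, where N9 and N6 are neutral. The product has two stereocentres, C1 and C3, each drawn with a defined configuration, and C8 stands between them as the ring methylene. A reaction energy is the difference between the separate, relaxed molecules of the two sides; electronic energies in the gas phase are used throughout; one set of geometries, optimised at B3LYP-D3(BJ)/def2-SVP, serves both levels. The reaction energy of this step is -26.8 kcal/mol at M06-2X/def2-TZVP, -31.5 kcal/mol at ωB97M-V/def2-TZVP: a shift of -4.7 kcal/mol. In this class, with 719 steps counted, the shift has its median at -4.3 kcal/mol; -4.9 kcal/mol to -3.6 kcal/mol holds eight of ten; this step, one of those counted, lies inside that span. On a further step of the class, its reaction energy at M06-2X/def2-TZVP less 4.3 kcal/mol stands for the one at ωB97M-V/def2-TZVP, with a margin of 0.7 kcal/mol (how far the span above reaches from its median); that margin is on the change of level alone. Applied to this step, the rule turns -26.8 kcal/mol into -31.1 kcal/mol (less 4.3 kcal/mol), against -31.5 kcal/mol at ωB97M-V/def2-TZVP, a gap of 0.4 kcal/mol, inside the margin.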